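`C=C/[CH:8]=[CH:7]\[CH:1]=[CH:6]/[CH2:9]N(C)C(C)=O>>C=C[CH2:8]/[CH:7]=[CH:1]\[CH:6]=[CH:9]\N(C)C(C)=O`

`C=C/[CH:8]=[CH:7]\[CH:1]=[CH:6]/[CH2:9]c1ccc(F)cc1>>C=C[CH2:8]/[CH:7]=[CH:1]\[CH:6]=[CH:9]\c1ccc(F)cc1`

As drawn, from left to right, either reaction is a [1,5]-sigmatropic hydrogen shift.

One change separates the two structures: the group on C9. In the acetyl(methyl)amino member it is a nitrogen carrying a methyl and an acetyl group; in the 4-fluorophenyl member it is a benzene ring with fluorine para to C9. Note for later: this group sits directly on a reacting atom, C9, the carbon that gives up H9.

Everything else is shared. Each reactant is an open chain of seven carbons with three carbon-carbon double bonds. Reading along it from the vinyl end: the vinyl unit, the double bond C7-C8, the single bond C1-C7, the double bond C6-C1, the single bond C9-C6, then C9 with two hydrogens, one of them H9, plus the group.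

H9-C9 breaks and H9-C8 forms, across the five-carbon stretch C9, C6, C1, C7, C8. In the same step, C9-C6 and C1-C7 each rise to a double bond, while C6-C1 and C7-C8 each drop to a single bond. The vinyl unit keeps its drawn bonds.

In each product, C8 is a saturated carbon with two hydrogens, one of them the former H9. It links the vinyl unit to a diene running C7, C1, C6, C9, and the group stays on C9, now a doubly bonded carbon at the end of that diene.

No lower barrier is named where the two lie within 1.0 kcal/mol; each structure is the one optimised at B3LYP-D3(BJ)/def2-SVP, whatever the level of its energy; the two barriers have one kind of zero: the reactant at its lowest located minimum; electronic energy and the gas phase hold for every barrier here.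

At M06-2X/def2-TZVP one finds a barrier of 37.7 kcal/mol for the acetyl(methyl)amino member and of 39.2 kcal/mol for the 4-fluorophenyl member; the gap is 1.5 kcal/mol, and the lower barrier is the acetyl(methyl)amino member's.

At ωB97M-V/def2-TZVP the barrier is 37.8 kcal/mol for the acetyl(methyl)amino member and 39.0 kcal/mol for the 4-fluorophenyl member: the two lie 1.2 kcal/mol apart, and the acetyl(methyl)amino member has the lower barrier.

From M06-2X/def2-TZVP to ωB97M-V/def2-TZVP the acetyl(methyl)amino member's barrier moves by +0.1 kcal/mol and the 4-fluorophenyl member's by -0.2 kcal/mol; with its sign, as the 4-fluorophenyl member's barrier less the acetyl(methyl)amino member's, the gap reads +1.5 kcal/mol and then +1.2 kcal/mol: a move of 0.3 kcal/mol.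

Over 146 counted pairs, made of 105 reactions of this class, a gap moves by 0.1 kcal/mol in the median where a barrier moves by 0.2 kcal/mol (sizes alone), and by 0.4 kcal/mol or less in eight pairs of ten; where the gap is called at M06-2X/def2-TZVP, in 58 pairs, the order holds at ωB97M-V/def2-TZVP in 53, turns in none and is too close to call in 5; this pair is one of those counted.

For a further pair of this class, the gap at M06-2X/def2-TZVP carries over to ωB97M-V/def2-TZVP as it is, within 0.4 kcal/mol in eight cases of ten; against a gap's 0.1 kcal/mol, a barrier's own median move is 0.2 kcal/mol: twice as much or more; how true either level is lies outside these numbers.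

Here the gap moves by 0.3 kcal/mol and so lies within the 0.4 kcal/mol that eight of ten keep; the order of the two holds, with the acetyl(methyl)amino member the lower at M06-2X/def2-TZVP as at ωB97M-V/def2-TZVP.

How often such an estimate holds was counted on some computed cases of the class; for further cases it may hold less often.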